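`N#C[C:4](/[CH:5]=[CH:6]\[CH3:1])=[O:2]>>N#C/[C:4](=[CH:5]/[CH:6]=[CH2:1])[OH:2]`

`O=[N+]([O-])c1ccc([C:4](/[CH:5]=[CH:6]\[CH3:1])=[O:2])cc1>>O=[N+]([O-])c1ccc(/[C:4](=[CH:5]/[CH:6]=[CH2:1])[OH:2])cc1`

The two reactions shown share their class: either one, taken from left to right as drawn, is a [1,5] sigmatropic shift of hydrogen from a methyl group, cis to the carbonyl group, to the oxygen of an enone or enal, giving a dienol.

The single change between the two structures is the group on C4: a cyano group in the cyano member, a 4-nitrophenyl group in the 4-nitrophenyl member. The left-hand side of each reaction is the enone, with H1 on the methyl carbon C1 and O2 as the carbonyl oxygen on C4. The right-hand side is the dienol, with the former H1 on O2 and C1 as a methylene end. In both members the H1-O2 bond forms and the H1-C1 bond breaks. C1-C6 rises to a double bond, and C5-C4 rises to a double bond. C6-C5 drops to a single bond, and C4-O2 drops to a single bond. The varied group is bonded to C4 on both sides, directly on an atom whose bonds change: C4 is the carbonyl carbon on the left-hand side and the hydroxyl-bearing carbon of the diene on the right-hand side. In the cyano member the nitrile carbon is the atom attached to C4. In the 4-nitrophenyl member a ring carbon is attached there, and the nitro group stands para to that ring carbon, further off from the atoms whose bonds change.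

A reaction energy is, for both members, the difference between the reactant and the product, each at its lowest located minimum, left-hand side subtracted from right-hand side; the same structures, those optimised at B3LYP-D3(BJ)/def2-SVP, are used at both levels; two reaction energies within 1.0 kcal/mol of each other are too close to call; otherwise the more negative one is named as the lower; the four reaction energies are electronic energies, computed for the gas phase.

Taken at B3LYP-D3(BJ)/def2-SVP, the reaction energy is 6.2 kcal/mol in the cyano member's case and 8.4 kcal/mol in the 4-nitrophenyl member's: a difference of 2.2 kcal/mol, and the cyano member lies lower.

The reaction energies at ωB97M-V/def2-TZVP are 5.7 kcal/mol (the cyano member) and 8.9 kcal/mol (the 4-nitrophenyl member); the difference comes to 3.2 kcal/mol, and the lower value belongs to the cyano member.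

The 4-nitrophenyl member's reaction energy less the cyano member's equals the energy of an exchange on paper, in which the 4-nitrophenyl member's reaction runs forwards and the cyano member's backwards.

Between B3LYP-D3(BJ)/def2-SVP and ωB97M-V/def2-TZVP the shifts in reaction energy are -0.5 kcal/mol for the cyano member, +0.5 kcal/mol for the 4-nitrophenyl member; the difference between the two changes by 1.0 kcal/mol, from +2.2 kcal/mol to +3.2 kcal/mol.

Within the class (148 counted pairs from 120 reactions), this change of level shifts a reaction energy by 0.8 kcal/mol and the difference within a pair by 0.6 kcal/mol, median sizes; in eight pairs out of ten the difference changes by at most 1.2 kcal/mol; of 89 pairs with a lower member at B3LYP-D3(BJ)/def2-SVP, that member is still the lower at ωB97M-V/def2-TZVP in 65, the other one in 1, and the call is too close in 23; this pair is one of the pairs counted for the class.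

Given a further pair from this class, take the difference at ωB97M-V/def2-TZVP to be its value at B3LYP-D3(BJ)/def2-SVP: within 1.2 kcal/mol of that value eight times out of ten; in 65 of the 89 ranked pairs the lower member stays the same; a difference changes by 0.6 kcal/mol in the median, a reaction energy on its own shifts by 0.8 kcal/mol: more, though not twice as much; what is measured is the change of level, not the error of either level.

Carried over unchanged, this pair's difference would be off by 1.0 kcal/mol, within the 1.2 kcal/mol allowed; and the cyano member keeps the lower reaction energy from B3LYP-D3(BJ)/def2-SVP to ωB97M-V/def2-TZVP.

How often such an estimate holds was counted on some computed cases of the class; for further cases it may hold less often.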